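What the forecaster could see was limited to the structures, the one bond that changes, the level and the medium; what it could not see was any number of the calculation. The reaction as drawn is `O=[N+]([O-])C1=CC=C[N-][C@:1]1(Sc1ccc([N+](=O)[O-])cc1)[F:6]>>O=[N+]([O-])c1ccc(S[c:1]2ncccc2[N+](=O)[O-])cc1.[F-:6]`. As drawn, from left to right, this step is an elimination step of a nucleophilic aromatic substitution (the halide leaves the sigma complex). The reactant is a six-membered ring with a formal negative charge on its nitrogen. C1 stands next to that nitrogen and carries four single bonds: to the nitrogen, to the ring carbon with the nitro group, to the sulfur that links it to a nitrophenyl ring, and to F6. In the product the same ring is a pyridine, C1 keeps the sulfur, the nitro group stays on the neighbouring ring carbon, and F6 leaves as fluoride. One bond breaks, C1-F6, and none forms. Three questions arise in this one step: how high the climb is, how long C1-F6 is at the transition state, and where that transition state lies along the path.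

The forecaster reasoned that the negative charge of the reactant would be spread over the ring nitrogen and the neighbouring nitro group. It reasoned that this charge would have to flow back onto F6 as C1-F6 stretched. The forecaster expected the nitrogen and the nitro group to hold the starting anion in a genuine well, and it expected some energy to be needed to drag charge away from them. The forecaster judged fluorine to be a reluctant leaving group, since its bond to carbon should be short and strong and the departing fluoride should be small and concentrated. It thought that the medium should do little for the fluoride. Against these costs, the forecaster expected the rebuilding of the pyridine ring to be a large driving force. The forecaster concluded that the step should have a real barrier and that collapse should not be barrierless. The forecaster expected a clear stretch of C1-F6 on the way from the tetrahedral anion to the transition state. The forecaster reasoned that a strongly downhill step with a poor leaving group should place the transition state about midway along the coordinate, neither very early nor very late.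

The optimised structures show C1-F6 measuring 1.42 Å at the reactant end of the path and C1-F6 measuring 1.72 Å at the transition state. The forecast of 1.90 Å for C1-F6 turned out 0.18 Å too long.

For the electronic side of the step, bond orders are Wiberg bond orders in the IAO basis and charges are IAO charges, at B3LYP-D3(BJ)/ma-def2-SVP (with p functions on hydrogen). At the two atoms of the breaking bond, the calculation has a charge of 0.32 e on C1 at the reactant end of the path and a charge of -0.35 e on F6. The structure at the saddle point shows a charge of 0.22 e on C1 at the transition state and a charge of -0.60 e on F6. How far the bond has gone is the next question. The saddle point has C1-F6 with a bond order of 0.43, and C1-F6 stands at 45% of its change in bond order. The blind forecast that the transition state would be central holds: the transition state is central.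

The energies remain. Unless the sentence names something else, read every energy as electronic energy at ωB97M-V/def2-TZVP on geometries from B3LYP-D3(BJ)/ma-def2-SVP (with p functions on hydrogen) in a conductor-like polarizable continuum model of dimethyl sulfoxide and every barrier as measured from the minimum at the reactant end of the path; the geometries were optimised in that medium too. The whole step carries a reaction energy that comes to -7.2 kcal/mol between the minima at the two ends of the path, in electronic energy at ωB97M-V/def2-TZVP//B3LYP-D3(BJ)/ma-def2-SVP (with p functions on hydrogen) in a conductor-like polarizable continuum model of dimethyl sulfoxide. Turning to the medium, the barrier, counted from the reactant at its lowest located minimum, falls by 1.7 kcal/mol on the way from the gas phase into a conductor-like polarizable continuum model of dimethyl sulfoxide, at B3LYP-D3(BJ)/ma-def2-SVP (with p functions on hydrogen), both on the geometries optimised in a conductor-like polarizable continuum model of dimethyl sulfoxide, in electronic energy. For the climb itself, on the geometries optimised at B3LYP-D3(BJ)/ma-def2-SVP (with p functions on hydrogen), the saddle point's and those of the minima on both sides, the barrier in electronic energy above the minimum at the reactant end of the path in a conductor-like polarizable continuum model of dimethyl sulfoxide comes to 1.9 kcal/mol at B3LYP-D3(BJ)/ma-def2-SVP (with p functions on hydrogen), 2.0 kcal/mol at B3LYP-D3(BJ)/def2-TZVP, 3.8 kcal/mol at PBE0-D3(BJ)/def2-TZVP, 3.1 kcal/mol at ωB97X-D/def2-TZVP and 2.4 kcal/mol at ωB97M-V/def2-TZVP. The blind forecast of 8.0 kcal/mol for the barrier in electronic energy above the minimum at the reactant end of the path at ωB97M-V/def2-TZVP//B3LYP-D3(BJ)/ma-def2-SVP (with p functions on hydrogen) in a conductor-like polarizable continuum model of dimethyl sulfoxide turned out 5.6 kcal/mol too high.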